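Bonds to make and break in `C[C:9]([CH3:8])=[CH:6][CH-:1][N+:4]#[C:5]C(F)F>>C[C:9](=[CH2:8])/[CH:6]=[CH:1]\[N:4]=[CH:5]\C(F)F`: H8-C5 forms and H8-C8 breaks. As drawn, from left to right, this step is a [1,6] shift of hydrogen from a methyl group, cis to the dipole on the far carbon of the vinyl group, to the nitrile carbon of a C-vinyl nitrile ylide, giving a 2-azatriene.

H8 starts on C8, one of the two methyl carbons on C9. Walking along the chain: C9 is double-bonded to C6, C6 is joined to C1, which bears the formal negative charge, C1 is joined to N4, which bears the formal positive charge, and N4 is triple-bonded to C5, the carbon with the difluoromethyl group. The hydrogen has to get from one end of this chain to the other, and the chain between has to re-pair. In the product C8-C9 rises to a double bond, C9-C6 drops to a single bond and C6-C1 rises to a double bond. The triple bond at N4 is drawn double in the product, and both formal charges are gone.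

A note on terms for what comes: the charges are IAO charges and the bond orders are of Wiberg's kind, in the IAO basis, at B3LYP-D3(BJ)/def2-SVP.

Open questions. Where does the hydrogen stand at the saddle point, between C8 and C5? How far has each of the two bonds come, and where does the chain stand at that moment? How high is the climb, and where does the step end?

The optimised saddle point has 1.42 Å for H8-C5 and 1.30 Å for H8-C8 at the transition state. For comparison, the two ends of the path have H8-C8 at 1.10 Å at the reactant end of the path and H8-C5 at 1.10 Å at the product end of the path. In bond order, the saddle point has a bond order of 0.39 for H8-C5 at the transition state and a bond order of 0.53 for H8-C8.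

Has one of the two come further? H8-C5 has made 43% of its change in bond order, and H8-C8 has made 44% of its change in bond order. H8-C8 and H8-C5 are about equally far along at the transition state. The calculation assigns a synchronicity of 0.99 at the transition state.

Now the chain. Along it stand a bond order of 1.24 for C8-C9 at the transition state, a bond order of 1.52 for C9-C6 and a bond order of 1.30 for C6-C1. On the nitrogen side comes a bond order of 1.44 for C1-N4.

What motion does the saddle point belong to? The structure has a single imaginary frequency of 1036i cm-1, and of the stretching of the two forming and breaking bonds in the imaginary mode, H8-C5 makes up 54%.

Where does this point lie between reactant and product? The transition state is central, and the path runs in one stage.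

On to energies, with one convention for this note: unless the sentence names something else, read every energy as electronic energy at ωB97M-V/def2-TZVP on geometries from B3LYP-D3(BJ)/def2-SVP in the gas phase and every barrier as measured from the reactant at its lowest located minimum. How high is the barrier? Level after level on the same structures (the saddle point and the minima on both sides, from B3LYP-D3(BJ)/def2-SVP), the barrier in electronic energy above the reactant at its lowest located minimum in the gas phase reads 13.1 kcal/mol at B3LYP-D3(BJ)/def2-SVP, 13.7 kcal/mol at PBE0-D3(BJ)/def2-TZVP, 15.5 kcal/mol at ωB97X-D/6-311+G(d,p), 16.3 kcal/mol at ωB97X-D/def2-TZVP and 17.0 kcal/mol at ωB97M-V/def2-TZVP.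

What does a continuum medium do to that figure? Going from the gas phase to the SMD (solvation model based on density) continuum model of toluene at B3LYP-D3(BJ)/def2-SVP, in electronic energy, raises the barrier, counted from the reactant at its lowest located minimum, by 1.5 kcal/mol. For the other medium, going from the gas phase to the SMD (solvation model based on density) continuum model of acetonitrile at B3LYP-D3(BJ)/def2-SVP, in electronic energy, raises the barrier, counted from the reactant at its lowest located minimum, by 2.6 kcal/mol.

Last question: where does the step end? The product comes out with a -26.0 kcal/mol reaction energy between the reactant and the product, each at its lowest located minimum, in electronic energy at ωB97M-V/def2-TZVP//B3LYP-D3(BJ)/def2-SVP in the gas phase.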